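What becomes of the bonds and atoms of the open chain below when it closes to a ring? The reactant `COC(OC)[C:9]#[N+:3][N-:4][CH:1]=[CH2:2]` bears on C9 a dimethoxymethyl group, whose central carbon holds one hydrogen and two methoxy groups, and on N4 a vinyl group made up of C1, with one hydrogen, and the methylene end C2, with two hydrogens. Between these two groups the chain runs from C9 through N3 to N4, with a formal plus charge on N3 and a formal minus charge on N4. The product is `COC(OC)[C:9]1=[N:3][N:4]=[CH:1][CH2:2]1`.

The step drawn here, read from left to right, is a 1,5-electrocyclisation of an N-vinyl nitrile imine.

The product is an uncharged five-membered ring of three carbons and two nitrogens. The new bond is C9-C2, which joins the carbon bearing the dimethoxymethyl group to the methylene end of the vinyl group. No pair of atoms bonded in the reactant is parted in the product. C9-N3 is a triple bond in the reactant and a double bond in the product. C1-C2 drops to a single bond, and N4-C1 rises to a double bond. The formal charges on N3 and N4 are gone on the product side.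

The comparison is of electronic energies in the gas phase; each reaction energy is taken between the reactant and the product, each at its lowest located minimum; the two levels differ in how the energy is computed, not in the structures: the geometries are those of B3LYP-D3(BJ)/def2-SVP. This step's reaction energy reads -46.4 kcal/mol at M06-2X/def2-TZVP and -51.5 kcal/mol at ωB97M-V/def2-TZVP: the reaction energy shifts by -5.1 kcal/mol. For this class (133 counted steps), the same change of level shifts the reaction energy by -5.8 kcal/mol in the median, by -6.5 kcal/mol to -5.1 kcal/mol in eight of ten; among those counted, this step lies at the upper end of that span. Given a further step of the class, the estimate of the reaction energy at ωB97M-V/def2-TZVP is the value at M06-2X/def2-TZVP less 5.8 kcal/mol, allowing 0.7 kcal/mol, that span's farthest reach from its median; such a margin covers the move from one level to the other and says nothing of the error left at the second. On this step: -46.4 kcal/mol less 5.8 kcal/mol gives -52.2 kcal/mol, against -51.5 kcal/mol at ωB97M-V/def2-TZVP; the two values lie 0.7 kcal/mol apart, inside the margin.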